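`C/[C:5]([C:6](=O)O)=[C:2](\N)[OH:4]`

The ring of reacting atoms at the saddle point has four members, C2, O4, C6 and C5, in the step `C/[C:5]([C:6](=O)O)=[C:2](\N)[OH:4]>>C[C:5]#[C:2]N.O=[C:6](O)[OH:4]`. A carbon-oxygen bond forms, a carbon-carbon bond breaks, a carbon-oxygen bond breaks and a carbon-carbon double bond becomes a triple bond: this step and the other members of its class, steps that start from one molecule, taken from a public data set and computed anew, share this pattern of bonds. For the class it counts which bonds change and which of them share an atom, nothing else in the molecule; no member has more than 10 non-hydrogen atoms.

The reactant is a single molecule, an alkene with a substituent at all four positions of its double bond. C5 carries a methyl group and the carboxylic acid carbon C6, which bears a carbonyl oxygen and a hydroxyl group of its own. C2 carries an amino group and the hydroxyl oxygen O4. As drawn, the methyl group and the amino group stand on one side of the C2-C5 double bond, with C6 and O4 on the opposite side. In the step, C2-O4 breaks and C6-O4 forms, which gives the oxygen O4 a new carbon partner. C6-C5 breaks, and this parts the carboxylic acid carbon from the alkene carbon. C2-C5 rises to a triple bond. The step gives two molecules. One is the alkyne `C[C:5]#[C:2]N`, in which C5 bears the methyl group and C2 the amino group beyond the new triple bond. The other is carbonic acid, `O=[C:6](O)[OH:4]`, in which C6 bears three oxygens, O4 among them.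

B3LYP-D3(BJ)/def2-SVP, gas phase, for energies, geometries and harmonic frequencies alike; in this class one molecule passes through the saddle point, and both barriers count from the minimum at the reactant end of the path. The zero-point energy is the vibrational energy left at absolute zero; the saddle point's share less the starting point's is added to the electronic barrier. This step's barrier goes from 93.9 kcal/mol in electronic energy to 91.2 kcal/mol with zero-point energy: by -2.7 kcal/mol. Over 78 counted steps of the class: a median correction of -3.4 kcal/mol, -4.2 kcal/mol to -2.4 kcal/mol for four in five; this step's correction lies inside that range. On a further step of the class take 3.4 kcal/mol off the electronic barrier and keep a margin of 1.0 kcal/mol: that held in at least four of five counted steps. Here: 90.5 kcal/mol with the median correction, 91.2 kcal/mol by the calculation: 0.7 kcal/mol apart, inside the margin.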